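In `CC(=O)c1ccc([C:5]#[CH:1])cc1.C[S:6][OH:4]>>CC(=O)c1ccc([C:5](=[CH2:1])[S@@:6](C)=[O:4])cc1`, the alkyne carbon C5 carries a benzene ring with an acetyl group para to it, while the terminal carbon C1 bears one hydrogen. On the other partner, S6 carries a methyl group and O4, and O4 carries H4. Two bonds form, C1-H4 and C5-S6, and one breaks, O4-H4. C1-C5 is drawn as a triple bond on the left and a double bond on the right, while S6-O4 goes from a single to a double bond. In the product, S6 is bonded to the methyl group, O4 and C5, while C1 has become a methylene end that holds the former H4. The acetyl group and the ring stand outside the bonds that change. As drawn, from left to right, this step is a syn addition of a sulfenic acid to an alkyne over five centres, giving the vinyl sulfoxide.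

This step has one saddle point, yet its barrier can be quoted as several numbers. How high is that saddle point in a stated setting? How far does the number move when the energy is evaluated at another level on the same geometries? What does a continuum medium do to it?

The setting, unless another is named: electronic energy, ωB97M-V/def2-TZVP//B3LYP-D3(BJ)/def2-SVP, the gas phase; a barrier is measured from the separated molecules. For the saddle point of this step, the calculation gives a barrier of 12.4 kcal/mol above the separated molecules, in electronic energy at ωB97M-V/def2-TZVP//B3LYP-D3(BJ)/def2-SVP in the gas phase. The structures now stay fixed while the method of evaluating their energy changes. The barrier in electronic energy above the separated molecules in the gas phase, always with the saddle point and the minima on both sides as optimised at B3LYP-D3(BJ)/def2-SVP, comes to 6.2 kcal/mol at B3LYP-D3(BJ)/def2-SVP, 6.4 kcal/mol at B3LYP-D3(BJ)/6-31G(d), 13.2 kcal/mol at M06-2X/def2-TZVP and 12.4 kcal/mol at ωB97M-V/def2-TZVP. Two of these values can be set directly beside the one from the level of the geometries. The first pairing stays within one functional: from B3LYP-D3(BJ)/def2-SVP to B3LYP-D3(BJ)/6-31G(d)//B3LYP-D3(BJ)/def2-SVP the barrier, counted from the separated molecules, moves by 0.2 kcal/mol, which counts as about the same; both barriers are in electronic energy in the gas phase. The second pairing changes both functional and basis set: from B3LYP-D3(BJ)/def2-SVP to M06-2X/def2-TZVP//B3LYP-D3(BJ)/def2-SVP the barrier, counted from the separated molecules, rises by 7.0 kcal/mol; both barriers are in electronic energy in the gas phase.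

The medium is the last thing varied here, with two continuum models for each of two solvents. For the polar nitrile solvent, the first model gives this result: at B3LYP-D3(BJ)/def2-SVP, in electronic energy, a conductor-like polarizable continuum model of acetonitrile in place of the gas phase raises the barrier, counted from the separated molecules, by 3.0 kcal/mol. With the second model, at B3LYP-D3(BJ)/def2-SVP, in electronic energy, the SMD (solvation model based on density) continuum model of acetonitrile in place of the gas phase raises the barrier, counted from the separated molecules, by 3.0 kcal/mol. For the aromatic hydrocarbon solvent, the first model enters in the same way: at B3LYP-D3(BJ)/def2-SVP, in electronic energy, a conductor-like polarizable continuum model of toluene in place of the gas phase raises the barrier, counted from the separated molecules, by 1.8 kcal/mol. With its partner model, at B3LYP-D3(BJ)/def2-SVP, in electronic energy, the SMD (solvation model based on density) continuum model of toluene in place of the gas phase raises the barrier, counted from the separated molecules, by 1.8 kcal/mol.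

The step leads to the vinyl sulfoxide `C=C(c1ccc(C(C)=O)cc1)[S@@](C)=O`. The step has a -17.7 kcal/mol reaction energy between the minima at the two ends of the path, in electronic energy at B3LYP-D3(BJ)/def2-SVP in the gas phase. It also has a -24.6 kcal/mol reaction energy between the minima at the two ends of the path, in electronic energy at ωB97M-V/def2-TZVP//B3LYP-D3(BJ)/def2-SVP in the gas phase.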